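`[H]/N=C1\[CH:2]([NH2:7])[C:8]1(C)/[C:4](C)=[N:3]/[H]`

Look for the bonds to be made and broken, N3-H7, N7-H7 and C8-C2, in this step: `[H]/N=C1\[CH:2]([NH2:7])[C:8]1(C)/[C:4](C)=[N:3]/[H]>>[H]/N=C(\[CH:2]=[N:7]\[H])[C:8](C)=[C:4](C)[NH2:3]`. A hydrogen-nitrogen bond forms, a carbon-carbon bond breaks, a hydrogen-nitrogen bond breaks, a carbon-carbon single bond becomes a double bond, a carbon-nitrogen single bond becomes a double bond and a carbon-nitrogen double bond becomes a single bond: this step and the other members of its class, steps that start from one molecule, taken from a public data set and computed anew, share this pattern of bonds. For the class it counts which bonds change and which of them share an atom, nothing else in the molecule; no member has more than 10 non-hydrogen atoms. What are you looking at in the reactant? A three-membered carbon ring made of C2, C8 and an unlabelled carbon, and that unlabelled carbon carries an imine nitrogen with its hydrogen. C2 bears one hydrogen and an amino group, whose nitrogen is N7 and one of whose two hydrogens is H7. C8 bears a methyl group and, outside the ring, C4. C4 bears a second methyl group and a double bond to N3, and N3 carries one hydrogen. Which atom changes partner? H7: N7-H7 breaks and N3-H7 forms. What happens to the ring? C8-C2 breaks, and the ring opens. C2-N7 rises to a double bond, C8-C4 rises to a double bond, and C4-N3 drops to a single bond. At the transition state the reacting atoms form a ring of six atoms. What is new in the product, `[H]/N=C(\[CH:2]=[N:7]\[H])[C:8](C)=[C:4](C)[NH2:3]`? An open chain with an imine at C2, a carbon-carbon double bond between two methyl-bearing carbons, and an amino group on C4. Electronic energies in the gas phase, barriers from the minimum at the reactant end of the path; both levels on geometries from B3LYP-D3(BJ)/def2-SVP. At M06-2X/def2-TZVP this step's barrier is 9.0 kcal/mol, at ωB97M-V/def2-TZVP 8.7 kcal/mol: a move by -0.3 kcal/mol. Of its class 46 steps are computed alike: for them that move has a median of +1.7 kcal/mol, and eight of ten lie between +1.1 kcal/mol and +2.3 kcal/mol: this step lies under the lower end of that span. For a next step of this class computed alike, add the class's median to its barrier at M06-2X/def2-TZVP and allow 0.6 kcal/mol either way for the barrier at ωB97M-V/def2-TZVP: of the steps counted, eight of ten or more bear that out. On this step itself the barrier at M06-2X/def2-TZVP lies 0.3 kcal/mol from the one at ωB97M-V/def2-TZVP; the median added brings it to 10.7 kcal/mol, 2.0 kcal/mol away: outside the allowance; here the barrier at M06-2X/def2-TZVP taken as it is lies nearer than the sum. The 46 steps counted include this step.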